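`CC(C)[N:4]([CH:5]=[O:8])[Si:1](C)(C)C`

The bond to be made is Si1-O8 and the bond to be broken is Si1-N4, in the reaction `CC(C)[N:4]([CH:5]=[O:8])[Si:1](C)(C)C>>CC(C)/[N:4]=[CH:5]/[O:8][Si:1](C)(C)C`. As drawn, from left to right, this step is a 1,3-shift of a silyl group from nitrogen to oxygen. The left side is a formamide. N4 carries three groups there: an isopropyl group, the trimethylsilyl group through Si1, and the formyl carbon C5. C5 bears one hydrogen and is double-bonded to O8, and O8 has no other neighbour. N4 has no hydrogen of its own. Si1 has four single bonds, three of them to methyl carbons and the fourth to N4. The right side is a silyl formimidate, an open-chain isomer of the formamide with the same atoms joined differently. Neither molecule carries a formal charge, and neither contains a ring. N4 on this side has two neighbours, the isopropyl group and C5, and it has no bond to silicon. O8 is now a bridging atom between C5 and Si1, so the fourth bond of Si1 runs to oxygen. Along the nitrogen-carbon-oxygen chain, N4-C5 rises to a double bond and C5-O8 drops to a single bond. One set of geometries, optimised at B3LYP-D3(BJ)/def2-SVP, serves both levels; the comparison is of electronic energies in the gas phase; reaction energies are differences between the reactant and the product, each at its lowest located minimum. From M06-2X/def2-TZVP to ωB97M-V/def2-TZVP this step's reaction energy goes from -1.4 kcal/mol to -0.7 kcal/mol; the shift is +0.7 kcal/mol. For this class (198 counted steps), the shift has a median of +0.9 kcal/mol, eight of ten from +0.5 kcal/mol to +1.4 kcal/mol; this step, one of those counted, lies inside that span. Given a further step of the class, add 0.9 kcal/mol to the value at M06-2X/def2-TZVP, and the result estimates that step's reaction energy at ωB97M-V/def2-TZVP, allowing 0.5 kcal/mol, that span's farthest reach from its median; that margin is on the change of level alone. Worked on this step, -1.4 kcal/mol plus 0.9 kcal/mol makes -0.5 kcal/mol, against -0.7 kcal/mol at ωB97M-V/def2-TZVP, 0.2 kcal/mol away, inside the margin.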